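Bonds to make and bonds to break, by their atom labels: what does `C=C[C:8](N)=[O:3].[OH:1][CH2:6][CH3:2]>>[O:1]=[CH2:6].C=C[C:8](N)([OH:3])[CH3:2]` ask for? The steps of one class all share one pattern of changing bonds between the same elements; in this step a carbon-carbon bond forms, a hydrogen-oxygen bond forms, a carbon-carbon bond breaks, a hydrogen-oxygen bond breaks, a carbon-oxygen single bond becomes a double bond and a carbon-oxygen double bond becomes a single bond; the members are steps that start from two molecules, taken from a public data set and computed anew. For the class it counts which bonds change and which of them share an atom, nothing else in the molecules; no member has more than 10 non-hydrogen atoms.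

Which molecules meet? One is acrylamide, `C=C[C:8](N)=[O:3]`: C8 is its carbonyl carbon, doubly bonded to O3 and carrying an amino group and a vinyl group. The other is ethanol, `[CH3:2][CH2:6][OH:1]`: O1 carries H1 and is bonded to the methylene carbon C6, and C6 carries C2, the carbon of the methyl group.

What changes on the ethanol side? C6-C2 breaks, O1-H1 breaks, and C6-O1 rises to a double bond.

What changes on the amide side? C2-C8 forms, H1-O3 forms, and C8-O3 drops to a single bond.

What comes out? One product is formaldehyde, `[CH2:6]=[O:1]`, built from C6 and O1. The other, `C=C[C:8]([CH3:2])(N)[OH:3]`, is new at C8, which now bears the methyl group of C2 and the hydroxyl group of O3 with the former H1.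

Which atoms take part in the saddle point? There the reacting atoms form a ring of six atoms: C8, C2, C6, O1, H1 and O3.

On geometries from B3LYP-D3(BJ)/def2-SVP throughout: electronic energies in the gas phase, with barriers from the separated molecules. 66.1 kcal/mol at B3LYP-D3(BJ)/def2-SVP, 76.0 kcal/mol at ωB97M-V/def2-TZVP: this step's barrier moves by +9.9 kcal/mol between the two. Among the 119 steps of its class computed alike the median move is +9.9 kcal/mol; between +7.4 kcal/mol and +12.7 kcal/mol lie eight of ten: this step lies inside that span. The barrier at ωB97M-V/def2-TZVP of a next step computed alike is estimated by its barrier at B3LYP-D3(BJ)/def2-SVP with the class's median added, give or take 2.8 kcal/mol: eight of ten or more of the counted steps lay inside. Taken as it is, this step's barrier at B3LYP-D3(BJ)/def2-SVP misses the one at ωB97M-V/def2-TZVP by 9.9 kcal/mol; adding the median gives 76.0 kcal/mol and leaves 0.0 kcal/mol: within the allowance. This step is itself among the 119 steps counted.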